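Question: for the reaction `C/[CH:4]=[CH:7]\N.C[CH:3](O)[OH:5]>>C[C:3](O)=[O:5].C[CH2:4][CH2:7]N`, what would somebody who sees only the structures say about the barrier, about the two breaking bonds at the saddle point and about the place of the transition state, and what does the calculation give?

The forecaster reasoned that the two hydrogens of the diol would go over to the two alkene carbons in one ring of six atoms. It reasoned that H3 should leave C3 as a hydride-like hydrogen, pushed out as the carbonyl group of the acid forms, and that H5 should leave O5 as a proton. The forecaster thought that the amino group on C7 would push electron density onto C4. C4 should then be the carbon that takes the proton, and C7 should be the carbon that takes the hydride-like hydrogen. The forecaster argued that this pairing of polarities would bring the barrier below that of a plain alkene. It expected the reaction to release much energy, since a weak pi bond would be traded for a strong carbonyl group. The forecaster judged that the two hydrogens would not move equally. It guessed a moderate stretch for the bond from oxygen to hydrogen and a greater stretch for the bond from carbon to hydrogen. The forecaster concluded that the transition state should be central.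

The drawn structures give the frame. The reactants are `C/[CH:4]=[CH:7]\N` and `C[CH:3](O)[OH:5]`, the products `C[C:3](=[O:5])O` and `C[CH2:4][CH2:7]N`. C3-H3 breaks and O5-H5 breaks. H3-C7 forms and H5-C4 forms. C3-O5 rises to a double bond, and C7-C4 drops to a single bond. The six reacting atoms C3, H3, C7, C4, H5 and O5 make up the ring.

At the saddle point the calculation gives lengths of 1.69 Å for H3-C7 and 1.21 Å for H5-C4 and 1.19 Å for C3-H3 and 1.46 Å for O5-H5 at the transition state. For the remaining quantities a convention is needed: by bond order is meant the Wiberg bond order in the IAO basis, by charge the IAO charge, at B3LYP-D3(BJ)/def2-SVP on the data set's geometries. On the two bonds that break: the bond order of O5-H5 at the transition state, 0.27, is smaller than that of C3-H3, 0.70. On the two bonds that form: the bond order of H3-C7 at the transition state, 0.22, is smaller than that of H5-C4, 0.63. The two bonds between heavy atoms in the ring show a bond order of 1.27 for C3-O5 at the transition state and a bond order of 1.20 for C7-C4. The calculation puts -0.28 e on C4 and 0.05 e on C7, and on the two hydrogens it puts 0.22 e on H5 and 0.05 e on H3. On how far the breaking bonds have come: O5-H5 has made 69% of its change in bond order, and C3-H3 has made 24% of its change in bond order. Over all four bonds, the four forming and breaking bonds have made 46% of their change in bond order on average.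

Now the energies, with their convention: what follows is electronic energy at B3LYP-D3/TZVP in the gas phase wherever nothing else is named, with each barrier counted from the separate reactants, each as the data set optimised it on its own. The RGD1 data set reports no path followed from this saddle point at a DFT level; it assigned the saddle point to this reaction with a trained classifier; the energies, at B3LYP-D3/TZVP, are the set's own, and the bond orders and charges are ours, at B3LYP-D3(BJ)/def2-SVP on the set's geometries. The calculation gives a barrier of 24.1 kcal/mol in electronic energy at B3LYP-D3/TZVP in the gas phase (above the separate reactants, each as the data set optimised it on its own). Between the two sides it gives a reaction energy of -21.2 kcal/mol in electronic energy at B3LYP-D3/TZVP in the gas phase (between the molecules of the two sides, each as the data set optimised it on its own). For the way back it gives a 45.3 kcal/mol reverse barrier in electronic energy at B3LYP-D3/TZVP in the gas phase (above the separate products, each as the data set optimised it on its own).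

The verdicts come item by item. On the barrier: the blind forecast of 27.0 kcal/mol for the barrier in electronic energy at B3LYP-D3/TZVP in the gas phase (above the separate reactants, each as the data set optimised it on its own) was 2.9 kcal/mol too high. On the bond from carbon to hydrogen: the blind forecast of 1.38 Å for C3-H3 at the transition state was 0.19 Å too long. On the bond from oxygen to hydrogen: the forecast of 1.18 Å for O5-H5 was 0.28 Å too short. On the place of the saddle point: the blind forecast that the transition state would be central holds: this is a central transition state.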